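Two bonds have to be made and none broken in `O=[N+]([O-])c1cccc([C:1]([CH:3]=[C:7]=[O:5])=[O:10])c1.C[C:8]#[C:2]C>>C[c:8]1[o:10][c:1](-c2cccc([N+](=O)[O-])c2)[cH:3][c:7](=[O:5])[c:2]1C`: O10-C8 and C7-C2.

The step drawn here, read from left to right, is a [4+2] cycloaddition of an alpha-oxoketene with an alkyne to a 4H-pyran-4-one.

The left side holds two molecules. One is the alpha-oxoketene, a chain of three carbons in which C1 carries the ketone oxygen O10 and an aryl ring, C3 carries one hydrogen, and C7 is the ketene carbon, double-bonded to both C3 and O5. The aryl ring is a phenyl ring with a nitro group meta to C1; the nitrogen of that group bears a formal plus charge and one of its oxygens a formal minus charge. The other molecule is a four-carbon alkyne, with C8 and C2 joined by the triple bond and one methyl group on each of them.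

The right side is a single molecule, and it holds a six-membered ring with one oxygen in it. Going round that ring, C8 is joined to O10, O10 to C1, C1 to C3, C3 to C7, C7 to C2, and C2 back to C8. Of the new bonds, O10-C8 links the ketone oxygen to one alkyne carbon, and C7-C2 links the ketene carbon to the other. With the double bonds of the ring drawn as localised, C1-C3 rises to a double bond, while O10-C1 and C3-C7 each drop to a single bond. C8-C2, triple in the alkyne, stands as a double bond in the ring. O5 is the carbonyl oxygen on C7, opposite O10 across the ring.

All energies are electronic energies in the gas phase; a reaction energy is the difference between the separate, relaxed molecules of the two sides; both levels are run on one set of geometries, from B3LYP-D3(BJ)/def2-SVP.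

This step's reaction energy reads -53.1 kcal/mol at B3LYP/def2-SVP and -60.7 kcal/mol at B3LYP-D3(BJ)/def2-SVP; that is a shift of -7.6 kcal/mol.

For this class (277 counted steps), shifts run from -7.2 kcal/mol to -4.8 kcal/mol in eight cases of ten, with a median of -6.0 kcal/mol; this step is among those counted and lies under that span.

On a further step of the class, the estimate of the reaction energy at B3LYP-D3(BJ)/def2-SVP is the value at B3LYP/def2-SVP less 6.0 kcal/mol, with a margin of 1.2 kcal/mol, that span's farthest reach from its median; what the margin covers is the shift's spread among the counted steps, not the error of either level.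

This step by the rule: -53.1 kcal/mol less 6.0 kcal/mol comes to -59.1 kcal/mol, against -60.7 kcal/mol at B3LYP-D3(BJ)/def2-SVP, 1.6 kcal/mol away, outside the margin.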